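`C[Si](C)(C)C/C=[C:1]1/[CH2:4][C:8](=O)[O:6]1`

Question: which molecules stand on the two sides of this step, and which bonds between the labelled atoms differ between them? Answer: on the left, C8 carries a carbonyl oxygen, C4 is a methylene carbon, and C1 carries an exocyclic double bond to a carbon with the trimethylsilylmethyl group. The step as drawn is `C[Si](C)(C)C/C=[C:1]1/[CH2:4][C:8](=O)[O:6]1>>C[Si](C)(C)CC=[C:1]=[O:6].O=[C:8]=[CH2:4]`. The step drawn here, read from left to right, is a [2+2] cycloreversion of a 4-alkylidene beta-lactone to two ketenes. The reactant, `C[Si](C)(C)C/C=[C:1]1/[CH2:4][C:8](=O)[O:6]1`, is one molecule with a four-membered ring, made up of C1, C4, C8 and O6. The right side holds two molecules. One is `C[Si](C)(C)CC=[C:1]=[O:6]`, the substituted ketene, in which C1 and O6 stand at the end of the chain and the trimethylsilylmethyl group sits on the carbon next to C1. The other is `O=[C:8]=[CH2:4]`, the unsubstituted ketene, made of C4, C8 and the carbonyl oxygen. Two ring bonds are gone on the product side: C1-C4 breaks and C8-O6 breaks. C4-C8 rises to a double bond, and O6-C1 rises to a double bond. The ring atoms part into two pairs: C1 with O6, and C4 with C8. The level is B3LYP-D3(BJ)/def2-SVP in the gas phase, for geometries and harmonic frequencies too; both reaction energies are differences between the separate, relaxed molecules of the two sides, product side less reactant side; the class is one in which one molecule becomes two. The correction of this step is -5.3 kcal/mol: its reaction energy is 31.0 kcal/mol in electronic energy and 25.7 kcal/mol with zero-point energy. The correction is a change in zero-point energy, the energy that every vibration keeps even at absolute zero: where one molecule splits, some of its vibrations turn into translation and rotation of the two parts, which takes from the product side's zero-point energy. Whatever the class, over 8,144 computed steps in which one molecule becomes two, the largest with 24 non-hydrogen atoms, the median of the corrections is -3.8 kcal/mol and four in five fall between -5.0 kcal/mol and -2.4 kcal/mol; for any such step of a class not counted here: take 3.8 kcal/mol off its electronic reaction energy; margin 1.4 kcal/mol. -4.9 kcal/mol is the median correction of 54 counted steps of this one class; four in five of them lie from -5.3 kcal/mol to -4.5 kcal/mol; this step lies at the lower end of that range. On a further step of the class the estimate of the reaction energy with zero-point energy is its electronic reaction energy less 4.9 kcal/mol, give or take 0.4 kcal/mol, as far as that range reaches from the median; neither margin says how accurate a reaction energy is at this level: each measures the spread of the correction. The coarser rule, worked on this step, gives 27.2 kcal/mol where the calculation has 25.7 kcal/mol: 1.5 kcal/mol apart, outside the coarser rule's margin of 1.4 kcal/mol. The class's rule on this step: 31.0 kcal/mol less 4.9 kcal/mol gives 26.1 kcal/mol, 0.4 kcal/mol from the computed 25.7 kcal/mol, inside the class's margin of 0.4 kcal/mol; here the class's rule comes nearer.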